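Start at the reactant end of the path, before any bond has started to change. The reaction as drawn: `COC(=O)c1ccc([C@@:8]2(C(F)(F)F)[CH2:6][C:3](=O)[O:7]2)cc1>>COC(=O)c1ccc([C:8](C(F)(F)F)=[CH2:6])cc1.O=[C:3]=[O:7]`. The reactant, `COC(=O)c1ccc([C@@]2(C(F)(F)F)CC(=O)O2)cc1`, is a beta-lactone, and its four-membered ring holds three carbons and one oxygen. Two molecules come out of it: the alkene `C=C(c1ccc(C(=O)OC)cc1)C(F)(F)F` and carbon dioxide, `O=C=O`. The step drawn here, read from left to right, is a loss of carbon dioxide from a beta-lactone ([2+2] cycloreversion to an alkene).

Walk round the ring by its labels. C8 is the ring carbon joined to O7 and to C6. C6 is the ring methylene, joined to C8 and C3. C3 is the ring carbonyl carbon, joined to C6 and O7, and it also carries an exocyclic oxygen through a double bond. O7 is the ring oxygen, joined to C3 and C8. All four ring atoms are reacting atoms; the exocyclic oxygen keeps its double bond to C3 on both sides of the arrow.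

Two bonds break: C6-C3 and C8-O7. They lie opposite each other in the ring and share no atom. The other two ring bonds stay and change their order. C6-C8 rises to a double bond, which is the alkene of the product. O7-C3 rises to a double bond, so C3 ends up with two double bonds to oxygen, as carbon dioxide.

Now the groups at the reacting atoms. C8 bears a trifluoromethyl group and a benzene ring, and it has no hydrogen. That benzene ring carries a methyl ester group para to C8. C8 is drawn as a stereocentre in the reactant and is an alkene carbon in the product, with both groups still on it. C6 bears two hydrogens and no other group, and it becomes the methylene end of the alkene. C3 bears nothing beyond its two oxygens and C6. The ester group stands away from the ring of the lactone and is drawn the same on both sides.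

How far have C6-C3 and C8-O7 each come at the saddle point, and where does this step stand among its like?

Energies are electronic, at B3LYP-D3(BJ)/def2-SVP in the gas phase, counted from the minimum at the reactant end of the path; how far a bond has come means the share made of its change in Wiberg bond order between the path's two ends. 38.3 kcal/mol up to the saddle point, -14.8 kcal/mol from end to end of the path. At the saddle point C6-C3 measures 1.73 Å (bond order 0.62) and C8-O7 measures 2.23 Å (bond order 0.16). There the two breaking bonds have come 59% of their way on the mean; in its class, 142 steps computed alike, the median is 59% and eight of ten lie between 57% and 60%: this step lies at that median. Of these steps the half with a reaction energy of -14.7 kcal/mol or under has its saddle points at a median of 59%, the other half at 59%: within a point of each other: in this class the two halves do not part; this step is of the more downhill half. Beside two other classes computed alike, from the most downhill on, each with its median reaction energy and the median of how far the bonds have come at its saddle points: 149 steps of the kind a 1,3-dipolar cycloaddition of a nitrile imine to an alkyne: -107.9 kcal/mol, 15%; this step's own class, 142 steps: -14.7 kcal/mol, 59%; 67 steps of the kind a [1,7]-sigmatropic hydrogen shift: -3.7 kcal/mol, 49%. Over the steps of this step's class the bond in C6-C3's place is the further along at the saddle point in 0 of every 100, the one in C8-O7's place in 98; in 2 the two are level or no call can be made; in this step C8-O7 is the further along. Eight of ten or more of the steps of this step's class keep within 2 points of its median; allow for as much on a next step of the class. With the geometries unchanged, a better level, ωB97M-V/def2-TZVP, gives this step a barrier of 46.4 kcal/mol.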